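Problem. For the step `[H]/N=[CH:5]/[O:7][C:8](=C)[C:4]#C>>C=[C:8]=[O:7].[H]/N=[CH:5]/[C:4]#C`, how high is the barrier, and which of the two bonds C5-C4 and C8-C4 is further along at the transition state? The convention for the answer is this: unless something else is named, an energy here is an electronic energy at B3LYP-D3/TZVP in the gas phase, and a barrier is counted from the reactant as the data set optimised it on its own. The RGD1 data set reports no path followed from this saddle point at a DFT level; it assigned the saddle point to this reaction with a trained classifier; the energies, at B3LYP-D3/TZVP, are the set's own, and the bond orders and charges are ours, at B3LYP-D3(BJ)/def2-SVP on the set's geometries.

Solution. Read the reactant `[H]/N=[CH:5]/[O:7][C:8](=C)[C:4]#C`. The imine carbon C5 is bonded to the oxygen O7, and O7 is bonded to C8. C8 carries a terminal methylene group by a double bond and also holds the alkyne carbon C4. On the other side stand two molecules, `C=[C:8]=[O:7]` and `[H]/N=[CH:5]/[C:4]#C`. In the ketene, C8 keeps its methylene group and O7, and the bond between them is drawn double. In the other product the alkyne carbon C4 sits on the imine carbon C5.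

Set the two sides next to each other and the list of changes can be read off. C5-C4 forms. C8-C4 breaks. C5-O7 breaks. C8-O7 rises to a double bond. The four atoms C5, O7, C8 and C4 are the reacting atoms, and at the transition state they form a ring of four atoms. Three things are open: how the ring looks at the saddle point, how far each bond has changed there, and what the climb costs.

What are the distances in the ring? The calculation gives C5-C4 at 1.83 Å and C8-C4 at 1.53 Å and C5-O7 at 2.08 Å at the transition state. For the two bonds to the alkyne carbon, C8-C4 at the transition state, 1.53 Å, is shorter than C5-C4, 1.83 Å.

How far has each bond changed? A word on the measure: the bond orders are of Wiberg's kind, in the IAO basis and the charges are IAO charges, at B3LYP-D3(BJ)/def2-SVP on the data set's geometries. On the two bonds that the problem asks about: C5-C4 stands at 43% of its change in bond order at the transition state, and C8-C4 stands at 19% of its change in bond order. The calculation gives the comparison directly: at the transition state, C5-C4 is further along than C8-C4. For the bond from the imine carbon to oxygen, C5-O7 stands at 72% of its change in bond order at the transition state. The bond that becomes the ketene carbonyl appears in the calculation as C8-O7 with a bond order of 1.32. How evenly do the changes run? The calculation gives a synchronicity of 0.69 at the transition state.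

How high is the barrier? The calculation gives a barrier in electronic energy at B3LYP-D3/TZVP in the gas phase (above the reactant as the data set optimised it on its own) that comes to 76.7 kcal/mol. Where do the two products stand in energy? The calculation gives a reaction energy in electronic energy at B3LYP-D3/TZVP in the gas phase (between the molecules of the two sides, each as the data set optimised it on its own) that comes to 10.3 kcal/mol. For the back reaction, ketene plus the alkynyl imine, the calculation gives a reverse barrier of 66.4 kcal/mol in electronic energy at B3LYP-D3/TZVP in the gas phase (above the separate products, each as the data set optimised it on its own).

Answer: a barrier of 76.7 kcal/mol in electronic energy at B3LYP-D3/TZVP in the gas phase (above the reactant as the data set optimised it on its own); C5-C4 further along than C8-C4 at the transition state.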